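What could the forecaster see, and what was hidden from it? It saw the drawn ether `C=CCOc1ccccc1COC` and the drawn dienone `C=CC[C@H]1C=CC=C(COC)C1=O`, the list of changing bonds and the boat shape of the path. It saw no length, no bond order and no energy. With labels the step is `COCc1c[cH:5][cH:11][cH:6][c:3]1[O:9][CH2:7][CH:10]=[CH2:8]>>COCC1=C[CH:5]=[CH:11][C@H:6]([CH2:8][CH:10]=[CH2:7])[C:3]1=[O:9]`. The drawing says that C6-C8 forms and that O9-C7 breaks. The atoms O9, C3, C6, C8, C10 and C7 make up the six-membered ring of the transition state. The methoxymethyl group stands on the ring carbon next to C3, on the side opposite to C6.

From these drawings the forecaster reasoned that giving up the benzene ring's stabilisation at C6 and C3 would be the main cost. It thought that the boat arrangement would add a further cost on top of what such a pericyclic step demands. The forecaster judged that the methoxymethyl group would neither help nor hinder much. The barrier it named should reflect these contributions. On the geometry, the forecaster argued that donation from the ether oxygen would weaken the carbon-oxygen bond, so that the breaking should run ahead of the making. It pictured a carbon-oxygen bond stretched beyond its normal length, and it expected the new carbon-carbon bond to be still long. The forecaster judged the progress of both bonds to be moderate, so the saddle point would be central.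

What has to be known first? The distance across the closing gap. In the optimised saddle point one finds C6-C8 at 2.30 Å at the transition state, against C6-C8 at 1.57 Å at the product end of the path. On that distance, the blind forecast of 2.25 Å for C6-C8 at the transition state was 0.05 Å too short, which counts as a hit.

How far has the ether bond opened? It starts with O9-C7 at 1.42 Å at the reactant end of the path, and the saddle point has O9-C7 at 2.22 Å at the transition state. The forecast of 1.95 Å for O9-C7 was 0.27 Å too short.

Lengths alone do not say how far each bond has come, and a measure has to be fixed: bond orders are Wiberg bond orders in the IAO basis and charges are IAO charges, at B3LYP-D3(BJ)/def2-SVP. By this measure C6-C8 stands at 34% of its change in bond order at the transition state, while O9-C7 stands at 75% of its change in bond order. The mean is the next thing to ask for: on average the two forming and breaking bonds stand at 55% of their change in bond order. As to where the saddle point lies on the path, the blind forecast that the transition state would be central holds: the saddle point is central.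

How high is the climb, and from where is it counted? The convention comes before any value: barriers are counted from the minimum at the reactant end of the path; unless something else is named they are given in free energy (low modes after Grimme, 1 M), in the gas phase, at ωB97M-V/def2-TZVP//B3LYP-D3(BJ)/def2-SVP. How much depends on the method chosen? With the saddle point and the minima on both sides kept as optimised at B3LYP-D3(BJ)/def2-SVP, the barrier in free energy (low modes after Grimme, 1 M) above the minimum at the reactant end of the path in the gas phase comes to 34.4 kcal/mol at B3LYP-D3(BJ)/def2-SVP, 32.4 kcal/mol at B3LYP-D3(BJ)/def2-TZVP, 39.9 kcal/mol at ωB97X-D/6-311+G(d,p), 41.2 kcal/mol at ωB97X-D/def2-TZVP and 41.8 kcal/mol at ωB97M-V/def2-TZVP. Where does the path end? The calculation finds an 8.2 kcal/mol reaction energy in free energy (low modes after Grimme, 1 M) between the minima at the two ends of the path at ωB97M-V/def2-TZVP//B3LYP-D3(BJ)/def2-SVP in the gas phase. The climb itself comes out as a 41.8 kcal/mol barrier in free energy (low modes after Grimme, 1 M) above the minimum at the reactant end of the path at ωB97M-V/def2-TZVP//B3LYP-D3(BJ)/def2-SVP in the gas phase. Concerning this height, the blind forecast of 36.0 kcal/mol for the barrier in free energy (low modes after Grimme, 1 M) above the minimum at the reactant end of the path at ωB97M-V/def2-TZVP//B3LYP-D3(BJ)/def2-SVP in the gas phase was 5.8 kcal/mol too low.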